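Notes to self, straight from the drawing: `CC(C)(C)[C:3]([O:8][CH2:1][CH:2]=[CH2:7])=[S:5]>>CC(C)(C)[C:3](=[O:8])[S:5][CH2:7][CH:2]=[CH2:1]`. A tert-butyl group sits on C3, the carbon between the reacting atoms S5 and O8. The allyl chain has three carbons, C1, C2 and C7, with C2 in the middle, and neither of its end carbons carries a substituent. As drawn, from left to right, this step is a [3,3] rearrangement of an O-allylic thiono compound to the S-allylic thiolo compound, drawn as one step.

The left-hand molecule is the thiono compound: sulfur S5 is double-bonded to C3, oxygen O8 is single-bonded to C3, and the allyl chain hangs on O8 through its methylene carbon C1, with C7 as the terminal alkene carbon. The right-hand molecule is the thiolo compound: it has a carbonyl group at C3 and a sulfur atom bearing the allyl chain, now through the methylene carbon C7, with C1 as the terminal alkene carbon. Both molecules are neutral, and they are isomers.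

The new bond on the product side is S5-C7, which forms between the sulfur and the carbon that was the alkene end. O8-C1 breaks, and that carbon-oxygen bond is gone from the product. At the carbonyl end, C3-O8 rises to a double bond and S5-C3 drops to a single bond. Within the chain, C1-C2 rises to a double bond and C2-C7 drops to a single bond.

Each reaction energy is the difference between the reactant and the product, each at its lowest located minimum: what the product side has, less what the reactant side has; the level is B3LYP-D3(BJ)/def2-SVP in the gas phase, for geometries and harmonic frequencies too; in this class one molecule becomes another; 298.15 K, every species an ideal gas at 1 atm. The correction of this step is -1.4 kcal/mol: its reaction energy is -12.3 kcal/mol in electronic energy and -13.7 kcal/mol in free energy. The number of molecules stays the same, so translation and nearly all rotation carry over: the entropy term alone comes to -0.6 kcal/mol; beside the entropy term stands -0.8 kcal/mol of zero-point energy and thermal enthalpy. Whatever the class, over 14,077 computed steps in which one molecule becomes another, the largest with 26 non-hydrogen atoms, the middle one of the corrections is 0.0 kcal/mol; four in five stay between -1.7 kcal/mol and +2.8 kcal/mol; where no class is known, nothing is added to the electronic reaction energy; keep a margin of 2.8 kcal/mol. Set apart as this class, 344 counted steps show a median correction of -1.0 kcal/mol, with -1.8 kcal/mol to -0.2 kcal/mol for four in five; the step told here stands inside that range. With the class known, take 1.0 kcal/mol off a further step's electronic reaction energy to get the one in free energy, with a margin of 0.8 kcal/mol, as far as that range reaches from the median; a margin here is on the correction alone, not on the reaction energy's own accuracy. Worked on this step, the rule by the count of molecules keeps -12.3 kcal/mol; computed: -13.7 kcal/mol; 1.4 kcal/mol apart, inside the count's margin of 2.8 kcal/mol. The class's rule, worked likewise: -12.3 kcal/mol less 1.0 kcal/mol gives -13.3 kcal/mol, 0.4 kcal/mol from the computed -13.7 kcal/mol, inside the class's margin of 0.8 kcal/mol; of the two the class's rule lands nearer.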